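The one bond that has to break in `C[C:1]1=[CH:9][C:2](=O)[C@@H:3]1c1ccncc1>>C/[C:1]([CH:9]=[C:2]=O)=[CH:3]\c1ccncc1` is C2-C3, and no new bond appears between atoms not yet joined. The reactant holds a four-membered ring. In that ring, C2 carries the carbonyl oxygen, C3 the pyridine ring and C1 the methyl group. With C2-C3 broken, the four carbons stand in an open chain running C3, C1, C9, C2. C1-C3 rises to a double bond, C2-C9 rises to a double bond, and C9-C1 drops to a single bond. As drawn, from left to right, this step is an electrocyclic ring opening of a cyclobutenone to a vinylketene.

How high is the saddle point on the way from one end to the other? How far does that figure move with the kind of energy, and how far with the level of theory? Where does the product end lie against the reactant end?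

What follows is electronic energy at ωB97M-V/def2-TZVP on geometries from B3LYP-D3(BJ)/def2-SVP in the gas phase, with each barrier counted from the minimum at the reactant end of the path, wherever nothing else is named. The calculation places the step at a barrier of 24.8 kcal/mol at ωB97M-V/def2-TZVP//B3LYP-D3(BJ)/def2-SVP in the gas phase, in electronic energy, above the minimum at the reactant end of the path. The kinds of energy can now be taken in turn, beginning from this bare electronic energy. Zero-point energy is the vibrational energy that a molecule keeps even in its lowest quantum state. With this term in place, the step shows a barrier of 23.3 kcal/mol at ωB97M-V/def2-TZVP//B3LYP-D3(BJ)/def2-SVP in the gas phase, in electronic energy with zero-point energy, above the minimum at the reactant end of the path. Enthalpy comes next, with a barrier of 23.3 kcal/mol at ωB97M-V/def2-TZVP//B3LYP-D3(BJ)/def2-SVP in the gas phase, in enthalpy, above the minimum at the reactant end of the path. The harmonic treatment of free energy gives a barrier of 23.5 kcal/mol at ωB97M-V/def2-TZVP//B3LYP-D3(BJ)/def2-SVP in the gas phase, in free energy (harmonic, 1 atm), above the minimum at the reactant end of the path. A different treatment of the low modes gives a barrier of 23.3 kcal/mol at ωB97M-V/def2-TZVP//B3LYP-D3(BJ)/def2-SVP in the gas phase, in free energy (low modes after Grimme, 1 atm), above the minimum at the reactant end of the path. The standard state comes last: the harmonic free energy stands at a barrier of 23.5 kcal/mol at ωB97M-V/def2-TZVP//B3LYP-D3(BJ)/def2-SVP in the gas phase, in free energy (harmonic, 1 M), above the minimum at the reactant end of the path, and the other treatment at a barrier of 23.3 kcal/mol at ωB97M-V/def2-TZVP//B3LYP-D3(BJ)/def2-SVP in the gas phase, in free energy (low modes after Grimme, 1 M), above the minimum at the reactant end of the path.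

What does the choice of level give, with the structures held fixed? On the geometries optimised at B3LYP-D3(BJ)/def2-SVP, the saddle point's and those of the minima on both sides, the barrier in electronic energy above the minimum at the reactant end of the path in the gas phase comes to 20.6 kcal/mol at B3LYP-D3(BJ)/def2-SVP, 23.8 kcal/mol at M06-2X/6-311+G(d,p), 23.4 kcal/mol at M06-2X/def2-TZVP, 25.0 kcal/mol at ωB97X-D/def2-TZVP and 24.8 kcal/mol at ωB97M-V/def2-TZVP. Each of these values can be set beside the one from the level of the geometries. Taken one at a time, set against B3LYP-D3(BJ)/def2-SVP, M06-2X/6-311+G(d,p)//B3LYP-D3(BJ)/def2-SVP raises the barrier, counted from the minimum at the reactant end of the path, by 3.2 kcal/mol; both barriers are in electronic energy in the gas phase. Next, set against B3LYP-D3(BJ)/def2-SVP, M06-2X/def2-TZVP//B3LYP-D3(BJ)/def2-SVP raises the barrier, counted from the minimum at the reactant end of the path, by 2.8 kcal/mol; both barriers are in electronic energy in the gas phase. Then, set against B3LYP-D3(BJ)/def2-SVP, ωB97X-D/def2-TZVP//B3LYP-D3(BJ)/def2-SVP raises the barrier, counted from the minimum at the reactant end of the path, by 4.4 kcal/mol; both barriers are in electronic energy in the gas phase.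

Where does the step lead? The step shows a reaction energy of -1.8 kcal/mol at B3LYP-D3(BJ)/def2-SVP in the gas phase, in electronic energy, between the minima at the two ends of the path. The step carries a reaction energy of 1.2 kcal/mol at ωB97M-V/def2-TZVP//B3LYP-D3(BJ)/def2-SVP in the gas phase, in electronic energy, between the minima at the two ends of the path.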